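Exam question: in the step `COC[C:7]1=[CH:9][C@H:5](c2ccccc2)[S:8](=O)(=O)[CH2:4]1>>COC[C:7](/[CH:9]=[CH:5]/c1ccccc1)=[CH2:4].O=[S:8]=O`, which bonds change, and how high is the barrier?

S8 carries two oxygen atoms and sits in a five-membered ring as a cyclic sulfone. Its two ring neighbours differ. C5 bears a phenyl group and one hydrogen and is a stereocentre, whereas C4 is a plain methylene. Between these two carbons lies the ring's double bond, C9-C7. C9 carries one hydrogen and is bonded to C5, and C7 carries the methoxymethyl group and is bonded to C4.

S8 is held in the ring by exactly two bonds, C5-S8 and C4-S8. The right side of the reaction shows both of them lost: S8 leaves with its two oxygen atoms as sulfur dioxide, and its sulfur-oxygen bonds stay in place. The four ring carbons remain as an open chain. No pair of atoms that was unbonded in the ring becomes bonded, so the carbon skeleton must settle its valences with the bonds it already has. C4 has lost sulfur, so C7-C4 rises to a double bond. C5 has lost sulfur too, so C5-C9 rises to a double bond. C9-C7 drops to a single bond. The product is a conjugated diene with the phenyl group at C5 and a methylene end at C4, and the methoxymethyl group stays on C7. The new C5-C9 double bond is drawn trans, and C5 is no longer a stereocentre. One saddle point separates the cyclic sulfone from these two products, and its height is what remains to be answered.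

Each number in a solvent rests on single points at the gas-phase geometries, in electronic energy at B3LYP-D3(BJ)/def2-SVP, and is set against the gas phase; the barrier is counted from the minimum at the reactant end of the path; up to 0.5 kcal/mol counts as about the same.

For this loss of sulfur dioxide, the calculation gives a barrier of 13.1 kcal/mol in the gas phase.

In acetonitrile the conductor-like model raises the barrier by 1.3 kcal/mol and SMD raises it by 1.2 kcal/mol.

In toluene the conductor-like model raises the barrier by 0.8 kcal/mol and SMD raises it by 0.5 kcal/mol: the second counts as about the same as in the gas phase.

Acetonitrile and toluene leave the barrier about where the other does, 0.5 kcal/mol apart, both in the conductor-like model.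

The charges are IAO charges.

The labelled atoms are S8, the ring carbons C4 and C5 on either side of it, and C7 and C9 of the ring double bond; at them C5-S8 and C4-S8 break, C5-C9 rises to a double bond, C7-C4 rises to a double bond, and C9-C7 drops to a single bond.

Signs aside, the labelled atoms bear 0.58 e less charge at the transition state than at the reactant end of the path.

In every 100 steps computed alike whose labelled atoms bear over 0.10 e less charge, signs aside, at the transition state, acetonitrile in the conductor-like model lowers the barrier in 31, raises it in 34 and leaves it about the same in 35: this step belongs to the 34 with the higher barrier; in SMD acetonitrile raises this step's barrier. This step's gas-phase barrier is better taken from ωB97M-V/def2-TZVP, which on the same geometries gives 27.7 kcal/mol.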